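Question: for the ring opening `O=[C:4]1NC[C@@H:3]1[OH:8]>>O=[CH:4]NC[C-:3]=[OH+:8]`, how high is the barrier, and what does each level of theory give for it?

Answer. The bonds come before anything else. C3-C4 breaks, C3-H3 breaks, and C4-H3 forms. In the reactant `O=[C:4]1NC[C@@H:3]1[OH:8]` the carbonyl carbon C4 and the carbon C3 are neighbours in a four-membered ring that also holds the nitrogen and a methylene group. C3 carries the hydrogen H3 and the hydroxyl oxygen O8. In the product `O=[CH:4]NC[C-:3]=[OH+:8]` the ring is open. C4 now bears the former H3 and has become the carbon of a formyl group on the nitrogen. C3 has given up both its hydrogen and its ring partner, and it is drawn with a negative formal charge. O8-C3 rises to a double bond, and O8 is drawn with a positive formal charge.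

At the saddle point the atoms H3, C3 and C4 form a three-membered ring of reacting atoms, while O8-C3 lies outside that ring. The hydrogen therefore passes from one carbon to its direct neighbour while the bond between these two carbons is given up.

Two questions are open. How high is the climb from the lactam to this saddle point? How does that number differ among the levels applied to the same set of optimised structures?

An energy needs its convention: the level is B3LYP-D3(BJ)/def2-SVP in the gas phase and the energies are given in electronic energy, unless something else is named; a barrier is counted from the minimum at the reactant end of the path. The saddle point and the minima on both sides of it were optimised there, and every other level is a single point on those structures.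

With the convention set, the calculation gives a barrier in electronic energy above the minimum at the reactant end of the path at B3LYP-D3(BJ)/def2-SVP in the gas phase that comes to 79.4 kcal/mol. The step ends with a reaction energy of 42.9 kcal/mol in electronic energy between the minima at the two ends of the path at B3LYP-D3(BJ)/def2-SVP in the gas phase.

The dispersion term is taken away next, which leaves a barrier in electronic energy above the minimum at the reactant end of the path at B3LYP/def2-SVP//B3LYP-D3(BJ)/def2-SVP in the gas phase that comes to 79.2 kcal/mol. As for the term itself, at B3LYP-D3(BJ)/def2-SVP, in electronic energy, the D3(BJ) dispersion term moves the barrier, counted from the minimum at the reactant end of the path, by 0.2 kcal/mol, which counts as about the same.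

Then comes another level, for which the single points yield a barrier in electronic energy above the minimum at the reactant end of the path at M06-2X/def2-TZVP//B3LYP-D3(BJ)/def2-SVP in the gas phase that comes to 81.8 kcal/mol. Against the level of the geometry, going from B3LYP-D3(BJ)/def2-SVP to M06-2X/def2-TZVP//B3LYP-D3(BJ)/def2-SVP, in electronic energy in the gas phase, raises the barrier, counted from the minimum at the reactant end of the path, by 2.4 kcal/mol. For the two ends of the path this level finds a reaction energy of 43.2 kcal/mol in electronic energy between the minima at the two ends of the path at M06-2X/def2-TZVP//B3LYP-D3(BJ)/def2-SVP in the gas phase.

The remaining level returns a barrier in electronic energy above the minimum at the reactant end of the path at ωB97M-V/def2-TZVP//B3LYP-D3(BJ)/def2-SVP in the gas phase that comes to 80.8 kcal/mol, along with a reaction energy of 42.2 kcal/mol in electronic energy between the minima at the two ends of the path at ωB97M-V/def2-TZVP//B3LYP-D3(BJ)/def2-SVP in the gas phase. For the shift, going from B3LYP-D3(BJ)/def2-SVP to ωB97M-V/def2-TZVP//B3LYP-D3(BJ)/def2-SVP, in electronic energy in the gas phase, raises the barrier, counted from the minimum at the reactant end of the path, by 1.4 kcal/mol.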